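What sits on the atoms that react? In the drawing `O=[c:6]1[o:1][c:8](-c2cccc(F)c2)[n:4][s:7]1>>O=[C:6]=[O:1].Fc1cccc([C:8]#[N+:4][S-:7])c1`, C8 carries an aryl group, a phenyl ring with a fluorine meta to C8, and C6 carries an oxygen outside the ring through a double bond. The step drawn here, read from left to right, is a loss of carbon dioxide from a 1,3,4-oxathiazol-2-one to a nitrile sulfide.

What is each molecule? The reactant `O=[c:6]1[o:1][c:8](-c2cccc(F)c2)[n:4][s:7]1` has a ring of five atoms: O1, C8, N4, S7 and C6 in that order, with C6 joined back to O1. It carries no formal charge. The product side holds two separate molecules. One is carbon dioxide, `O=[C:6]=[O:1]`, built from C6, O1 and the oxygen outside the ring. The other is the nitrile sulfide `Fc1cccc([C:8]#[N+:4][S-:7])c1`, an open chain of C8, N4 and S7, with a formal positive charge on N4 and a formal negative charge on S7.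

Which bonds are gone? C8-O1 breaks and S7-C6 breaks. S7, bonded to C6 and N4 in the ring, ends with N4 as its one partner.

Which bonds are new? No two atoms that stand apart in the reactant are bonded on the product side. C6-O1 rises to a double bond. C8-N4, a double bond in the ring as drawn, stands as a triple bond in the nitrile sulfide.

One set of geometries, optimised at B3LYP-D3(BJ)/def2-SVP, serves both levels; the comparison is of electronic energies in the gas phase; reaction energies are differences between the separate, relaxed molecules of the two sides. For this step the calculation gives a reaction energy of 14.8 kcal/mol at B3LYP-D3(BJ)/def2-SVP and of 12.0 kcal/mol at B3LYP-D3(BJ)/def2-TZVP, a shift of -2.8 kcal/mol. For this class (261 counted steps), the shift has its median at -2.9 kcal/mol; -3.2 kcal/mol to -2.2 kcal/mol holds eight of ten; this step, one of those counted, lies inside that span. For a further step of this class, the class's rule gives that step's reaction energy at B3LYP-D3(BJ)/def2-TZVP as the one at B3LYP-D3(BJ)/def2-SVP less 2.9 kcal/mol, allowing 0.7 kcal/mol, as far as that span reaches from the median; the margin is on the shift between the two levels alone, not on how accurate either level is. On this step: 14.8 kcal/mol less 2.9 kcal/mol gives 11.9 kcal/mol; the value computed at B3LYP-D3(BJ)/def2-TZVP is 12.0 kcal/mol; the two values lie 0.1 kcal/mol apart, inside the margin. On the same geometries the more reliable ωB97M-V/def2-TZVP gives this step a reaction energy of +22.4 kcal/mol.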